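Which bridge comes off when this oxygen-bridged bicycle breaks apart, and how high is the barrier for each choice?

Let us start with the drawing, `N#C[C:6]1=[C:1](C2CC2)[C@H:3]2O[C@@H:8]1[CH:4]=[CH:5]2`. The two bridgehead carbons, C3 and C8, are joined through the oxygen. C3 is also bonded to C1 and C5, and C8 is also bonded to C6 and C4. The cyclopropyl group sits on C1 and the cyano group sits on C6, and these two carbons share a double bond. C4 and C5 share the other double bond and carry hydrogen atoms alone.

That drawing gives a fork, with two bonds breaking on each branch. On one branch, C3-C1 and C8-C6 break. The substituted bridge leaves as an alkyne and the parent furan remains: `N#C[C:6]1=[C:1](C2CC2)[C@H:3]2O[C@@H:8]1[CH:4]=[CH:5]2>>N#C[C:6]#[C:1]C1CC1.o1[cH:3][cH:5][cH:4][cH:8]1`. Let us call this the substituted-bridge path. On the other branch, C3-C5 and C8-C4 break. The bare bridge leaves as acetylene and both groups stay on the new furan ring: `N#C[C:6]1=[C:1](C2CC2)[C@H:3]2O[C@@H:8]1[CH:4]=[CH:5]2>>N#C[c:6]1[c:1](C2CC2)[cH:3]o[cH:8]1.[CH:5]#[CH:4]`. Let us call this the bare-bridge path.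

You can also read the remaining bond changes off the products. On the substituted-bridge path, C3-C5 and C4-C8 rise to double bonds, C5-C4 drops to a single bond, and C6-C1 ends as a triple bond. On the bare-bridge path, C3-C1 and C6-C8 rise to double bonds, C1-C6 drops to a single bond, and C4-C5 ends as a triple bond.

What would one expect from the structures alone? The forecaster reasoned that the cyano and cyclopropyl groups would stabilize the stretching bonds that end at C1 and C6. It argued that a conjugated alkyne should show part of its stabilization at the transition state. The forecaster thought that the bonds to C4 and C5 would gain nothing of that kind, and that acetylene would draw no benefit from the substituents. The forecaster expected that the substituted-bridge path would have the lower barrier, and that the margin would be moderate but clear.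

Barriers are counted from the reactant at its lowest located minimum; unless something else is named they are given in electronic energy, in the gas phase, at ωB97M-V/def2-TZVP//B3LYP-D3(BJ)/def2-SVP. On the direction, the blind forecast that the loss of more substituted bridge path would have the lower barrier holds: the barrier in electronic energy above the reactant at its lowest located minimum at ωB97M-V/def2-TZVP//B3LYP-D3(BJ)/def2-SVP in the gas phase on the loss of more substituted bridge path, 39.6 kcal/mol, is lower than that on the loss of less substituted bridge path, 43.0 kcal/mol. The blind forecast of 5.0 kcal/mol for the gap by which the loss of more substituted bridge path would lie below the other, both barriers taken in electronic energy above the reactant at its lowest located minimum at ωB97M-V/def2-TZVP//B3LYP-D3(BJ)/def2-SVP in the gas phase, came out 1.6 kcal/mol too large, which counts as a hit.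

Now let us follow the substituted-bridge path up to its summit. The optimised structure has 2.02 Å for C3-C1 and 2.29 Å for C8-C6 at the transition state of the loss of more substituted bridge path. Lengths are one measure, and a second one is needed to say how far a bond has moved: the bond orders are of Wiberg's kind, in the IAO basis, at B3LYP-D3(BJ)/def2-SVP. By that measure, C8-C6 is further along than C3-C1 at the transition state of the loss of more substituted bridge path.

Turn now to the bare-bridge path. Its optimised structure has 2.22 Å for C3-C5 and 2.11 Å for C8-C4 at the transition state of the loss of less substituted bridge path.

With both summits in view, we can set the barriers side by side: the barrier in electronic energy above the reactant at its lowest located minimum at ωB97M-V/def2-TZVP//B3LYP-D3(BJ)/def2-SVP in the gas phase of the loss of less substituted bridge path lies 3.4 kcal/mol above that of the loss of more substituted bridge path. The loss of more substituted bridge path is favoured over the loss of less substituted bridge path, of the paths computed.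

What sets the two transition states apart? Take one question at a time. How far have the breaking bonds come? The mean share of their change in bond order that the two breaking bonds have made at the transition state of the loss of more substituted bridge path, 60%, and that at the transition state of the loss of less substituted bridge path, 61%, are about the same. How evenly do the two bonds of each pair move? The synchronicity at the transition state of the loss of more substituted bridge path, 0.87, is smaller than that at the transition state of the loss of less substituted bridge path, 0.95. And where does each summit stand along its path? The transition state of the loss of more substituted bridge path is central, and the transition state of the loss of less substituted bridge path is late.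

Now look at the two product sides: the reaction energy in electronic energy between the separate, relaxed molecules of the two sides at ωB97M-V/def2-TZVP//B3LYP-D3(BJ)/def2-SVP in the gas phase on the loss of more substituted bridge path, 16.4 kcal/mol, is lower than that on the loss of less substituted bridge path, 18.9 kcal/mol.

One comparison remains, for you to set beside the gap above: the barrier in electronic energy above the reactant at its lowest located minimum at B3LYP-D3(BJ)/def2-SVP in the gas phase on the loss of less substituted bridge path, 38.7 kcal/mol, is higher than that on the loss of more substituted bridge path, 32.3 kcal/mol.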